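On seeing `C/[N:6]=[N+:3](\C)[N-:1]C(=O)C(F)(F)F.C[C:8]([N+](=O)[O-])=[CH2:5]>>C[N:6]1[N:3](C)[N:1](C(=O)C(F)(F)F)[C@:8](C)([N+](=O)[O-])[CH2:5]1`, the forecaster thought at once that the two ends of the nitrogen chain would behave differently. The step drawn here, read from left to right, is a 1,3-dipolar cycloaddition of an azimine to an alkene. Partner A is `C/[N:6]=[N+:3](\C)[N-:1]C(=O)C(F)(F)F`, which bears N1, N3 and N6, and partner B is `[CH2:5]=[C:8](C)[N+](=O)[O-]`, which bears C5 and C8.

Start with what the drawing gives any chemist. N3 is the middle nitrogen, it carries the positive charge, and it bears a methyl group. N1 carries the negative charge and the trifluoroacetyl group, while N6 bears a methyl group of its own. On the alkene, C8 carries a methyl group and the nitro group, and C5 is the bare methylene end. Two bonds form, N6-C5 and N1-C8, and the drawn product closes a five-membered ring. C5-C8 drops to a single bond, and so does N6-N3.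

The forecaster reasoned that the trifluoroacetyl group would pull electron density out of N1 and leave it the poorer nucleophile. The forecaster judged that N6 would be the richer end of the dipole. The forecaster thought C5 would be the electrophilic end of the alkene, and it expected C8 to be the harder target. The forecaster concluded that N6 would reach C5 first and bond closely, while N1 would approach C8 from a noticeably greater distance. The forecaster guessed a figure for each of these two distances. The forecaster reasoned that building a quaternary centre at C8 would cost energy, but that an activated alkene and a reactive dipole would make the addition easier. The forecaster guessed one figure for the barrier, counted from the separated molecules. The forecaster inferred that a transition state with both bonds still long and the ring still open would be early.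

The questions for the calculation are plain: what does the top of the climb look like, and how high is it? The calculation locates that top as a saddle point with a single imaginary frequency of 368i cm-1, and the path runs in one stage.

Length is what a chemist pictures first, so start there. The yardstick comes from the ring, where the path ends with N6-C5 at 1.46 Å at the product end of the path and N1-C8 at 1.45 Å. At the saddle point, the optimised structure has N6-C5 at 1.84 Å at the transition state. The forecast of 2.10 Å for N6-C5 came out 0.26 Å too long. The new bond on the nitro-bearing carbon shows N1-C8 at 2.49 Å. The forecast of 2.45 Å for N1-C8 came out 0.04 Å too short, which counts as a hit.

Lengths are one measure of a bond, and bond orders are another. The charges are IAO charges and the bond orders are of Wiberg's kind, in the IAO basis, at B3LYP-D3(BJ)/def2-SVP. The two forming bonds carry an N6-C5 bond order of 0.54 at the transition state and an N1-C8 bond order of 0.18. Inside the two partners, the saddle point shows an N6-N3 bond order of 1.28, a C5-C8 bond order of 1.36 and an N3-N1 bond order of 1.29. In terms of progress, N6-C5 has covered 54% of the way to its product bond order, and N1-C8 has covered 18% of the way to its product bond order. Along the path N6-C5 changes before N1-C8. The motion across the saddle point tells its part: N6-C5 makes up 83% of the stretching of the two forming bonds in the imaginary mode, and N1-C8 makes up 17% of the stretching of the two forming bonds in the imaginary mode. The calculation puts the step at a synchronicity of 0.50 at the transition state. On average the two forming bonds stand at 36% of their change in bond order at the transition state. The blind forecast that the transition state would be early holds: the transition state is early.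

That settles the shape, and the price comes next. Unless something else is named, an energy here is an electronic energy at ωB97M-V/def2-TZVP on geometries from B3LYP-D3(BJ)/def2-SVP in the gas phase, and a barrier is counted from the separated molecules. Both molecules must be bent out of their relaxed shapes to reach the saddle point, and here the electronic distortion energy of partner B at B3LYP-D3(BJ)/def2-SVP in the gas phase, 13.9 kcal/mol, is larger than that of partner A, 6.3 kcal/mol. Against that bill stands an electronic interaction energy of -20.7 kcal/mol between the two distorted partners at the transition state at B3LYP-D3(BJ)/def2-SVP in the gas phase. For the step from one end to the other, the calculation has a -46.8 kcal/mol reaction energy in electronic energy between the separate, relaxed molecules of the two sides at ωB97M-V/def2-TZVP//B3LYP-D3(BJ)/def2-SVP in the gas phase.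

That leaves the height of the climb itself. The barrier in electronic energy above the separated molecules in the gas phase, always with the saddle point and the minima on both sides as optimised at B3LYP-D3(BJ)/def2-SVP, comes to 4.5 kcal/mol at M06-2X/6-311+G(d,p), 2.1 kcal/mol at M06-2X/6-31G(d), 8.7 kcal/mol at M06-2X/def2-TZVP and 8.5 kcal/mol at ωB97M-V/def2-TZVP. The blind forecast of 13.0 kcal/mol for the barrier in electronic energy above the separated molecules at ωB97M-V/def2-TZVP//B3LYP-D3(BJ)/def2-SVP in the gas phase came out 4.5 kcal/mol too high.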